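Before any number, what do the structures themselves say? In `C[C:5](=O)[NH:9][C:4]#[C:1][NH2:8]` the nitrogen N9 carries one hydrogen and links two carbons: C5, the carbonyl carbon of an acetyl group, and C4, one end of a triple bond. The other end, C1, bears the amino nitrogen N8. In `[H]/[N:9]=[C:4](\[C-:1]=[NH2+:8])[C:5](C)=O` the acetyl group is attached to C4, and N9 keeps its hydrogen.

What has to happen, then? The bond N9-C5 breaks and the bond C5-C4 forms, so the acetyl carbon moves from the nitrogen to the neighbouring carbon. As drawn, N9-C4 rises to a double bond, N8-C1 rises to a double bond and C4-C1 drops from a triple to a single bond. The drawn product places a negative formal charge on C1 and a positive one on N8.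

Which atoms take part at the saddle point? C5, N9 and C4 make up a three-membered ring of reacting atoms there, while N8-C1 changes outside that ring.

The saddle point and the minima on both sides were optimised at B3LYP-D3(BJ)/def2-SVP; each further level is a single point on those structures. Two things are open. How high is the barrier of such an acetyl shift? How does the product compare in energy with the starting compound? A convention comes before any answer: what follows is electronic energy at B3LYP-D3(BJ)/def2-SVP in the gas phase wherever nothing else is named, with each barrier counted from the minimum at the reactant end of the path.

At the geometry's own level the shift of the acetyl group has a barrier in electronic energy above the minimum at the reactant end of the path at B3LYP-D3(BJ)/def2-SVP in the gas phase that comes to 53.9 kcal/mol. For the two ends of the path the same calculation yields a reaction energy in electronic energy between the minima at the two ends of the path at B3LYP-D3(BJ)/def2-SVP in the gas phase that comes to 19.4 kcal/mol.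

What does the next level make of this saddle point? It gives a barrier in electronic energy above the minimum at the reactant end of the path at M06-2X/def2-TZVP//B3LYP-D3(BJ)/def2-SVP in the gas phase that comes to 58.9 kcal/mol. As for the difference, set against B3LYP-D3(BJ)/def2-SVP, M06-2X/def2-TZVP//B3LYP-D3(BJ)/def2-SVP raises the barrier, counted from the minimum at the reactant end of the path, by 5.0 kcal/mol, both in electronic energy in the gas phase. The product end comes with a reaction energy in electronic energy between the minima at the two ends of the path at M06-2X/def2-TZVP//B3LYP-D3(BJ)/def2-SVP in the gas phase that comes to 22.7 kcal/mol.

And the third level? Here the step has a barrier in electronic energy above the minimum at the reactant end of the path at ωB97M-V/def2-TZVP//B3LYP-D3(BJ)/def2-SVP in the gas phase that comes to 55.8 kcal/mol. Its companion number is a reaction energy in electronic energy between the minima at the two ends of the path at ωB97M-V/def2-TZVP//B3LYP-D3(BJ)/def2-SVP in the gas phase that comes to 16.7 kcal/mol. For the barrier, set against B3LYP-D3(BJ)/def2-SVP, ωB97M-V/def2-TZVP//B3LYP-D3(BJ)/def2-SVP raises the barrier, counted from the minimum at the reactant end of the path, by 1.9 kcal/mol, both in electronic energy in the gas phase.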